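`C[C:5](=[CH:7]/O)/[C:3](O)=[CH:1]\N`

The bonds at stake are C3-C7, C5-C1, C3-C1 and C5-C7, all in `C[C:5](=[CH:7]/O)/[C:3](O)=[CH:1]\N>>C[C:5]12[CH:7](O)[C:3]1(O)[CH:1]2N`. Two carbon-carbon bonds form and two carbon-carbon double bonds become single bonds: this step and the other members of its class, steps that start from one molecule, taken from a public data set and computed anew, share this pattern of bonds. In the steps of one class the same bonds change and the same ones share an atom; the members have at most 9 non-hydrogen atoms.

The reactant is one open-chain molecule, a conjugated diene with its carbons in the order C7, C5, C3, C1: C5-C7 is one double bond, C3-C1 the other, and a single bond links C5 to C3. Going along the chain, C7 has a hydroxy group and a hydrogen, C5 has the methyl group, C3 has a second hydroxy group, and C1 has an amino group and a hydrogen. C3-C7 forms, tying the hydroxy-bearing end to the inner carbon two atoms along. C5-C1 forms in the same step, tying the amino-bearing end to the other inner carbon. C5-C7 drops to a single bond, and C3-C1 drops to a single bond. The product is a bicyclic carbon skeleton: two three-membered rings share the link between C3 and C5, with C7 closing one ring and C1 the other. C3, with its hydroxy group, and C5, with its methyl group, are now each bonded to all three other ring carbons; C7 bears hydroxy and hydrogen, C1 amino and hydrogen.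

Both barriers are electronic energies in the gas phase, counted from the minimum at the reactant end of the path, on geometries from B3LYP-D3(BJ)/def2-SVP. This step's barrier is 72.1 kcal/mol at B3LYP/def2-SVP and 72.5 kcal/mol at B3LYP-D3(BJ)/def2-SVP: it moves by +0.4 kcal/mol. Among the 53 steps of its class computed alike the median move is -0.3 kcal/mol; between -1.6 kcal/mol and +0.1 kcal/mol lie eight of ten: this step lies over the upper end of that span. A small median move, -0.3 kcal/mol: the allowance is what to mind; take the barrier at B3LYP/def2-SVP of a next step computed alike and add the median of its class; the barrier at B3LYP-D3(BJ)/def2-SVP should lie within 1.3 kcal/mol of that: in the class itself that held for eight of ten or more of the steps. Left as it stands, this step's 72.1 kcal/mol at B3LYP/def2-SVP lies 0.4 kcal/mol from its barrier at B3LYP-D3(BJ)/def2-SVP; once the median is added the distance is 0.7 kcal/mol (the sum: 71.8 kcal/mol): within the allowance; here the barrier at B3LYP/def2-SVP taken as it is lies nearer than the sum; the allowance is the greater distance from the median to an end of the span, so a step past the end nearer the median may still lie within it. This step is one of the 53 steps counted.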